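The ring of reacting atoms at the saddle point has six members, and the reaction as drawn names them: `c1csc(/[CH:7]=[CH:9]/[CH:2]=[CH2:8])c1.O=C(C(F)(F)F)[CH:4]=[CH2:5]>>O=C(C(F)(F)F)[C@H:4]1[C@H:7](c2cccs2)[CH:9]=[CH:2][CH2:8][CH2:5]1`. C7, C9, C2 and C8 are the four-carbon chain of the first molecule, with the sulfur-containing ring on C7. C4 and C5 are the two carbons of the double bond in the second molecule, and C4 carries the trifluoroacetyl group.

Which bonds change on the way across? C8-C5 forms, and C7-C4 forms. C8-C2, C9-C7 and C5-C4 each drop to a single bond, and C2-C9 rises to a double bond. The drawn product holds a carbon ring of six atoms, with the trifluoroacetyl group on C4 and the sulfur-containing ring on C7. As drawn, from left to right, this step is a Diels-Alder reaction. The transition state is exo, and in it the carbonyl of the trifluoroacetyl group is s-cis to the reacting C5-C4 double bond.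

Where was this saddle point found? It was optimised at B3LYP-D3(BJ)/def2-SVP in the gas phase, as were the minima on both sides. Every other level here is a single point on those geometries. Two questions stay open: what does each of the other levels do to the barrier, and how high is the barrier at each level? Energies are given in electronic energy at B3LYP-D3(BJ)/def2-SVP in the gas phase and a barrier is counted from the separated molecules, unless something else is named.

Take the two other levels one basis set at a time. With B3LYP-D3(BJ)/def2-SVP as the reference, B3LYP-D3(BJ)/6-31G(d)//B3LYP-D3(BJ)/def2-SVP moves the barrier, counted from the separated molecules, by no more than 1.0 kcal/mol, in electronic energy in the gas phase: the two values count as about the same.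

The second basis set comes next. With B3LYP-D3(BJ)/def2-SVP as the reference, B3LYP-D3(BJ)/def2-TZVP//B3LYP-D3(BJ)/def2-SVP gives a barrier, counted from the separated molecules, that is 4.2 kcal/mol higher, in electronic energy in the gas phase.

How high, then, is the barrier at each level? The geometry's own level opens the series with a barrier that comes to 2.7 kcal/mol in electronic energy above the separated molecules at B3LYP-D3(BJ)/def2-SVP in the gas phase. The level of the first shift gives a barrier that comes to 1.7 kcal/mol in electronic energy above the separated molecules at B3LYP-D3(BJ)/6-31G(d)//B3LYP-D3(BJ)/def2-SVP in the gas phase, and it also gives a barrier that comes to 8.3 kcal/mol in electronic energy above the complex of the two partners at B3LYP-D3(BJ)/6-31G(d)//B3LYP-D3(BJ)/def2-SVP in the gas phase. The depth of the complex is no sharp number here: in a double-zeta basis close partners borrow each other's basis functions, and that lowers both the complex and the transition state by a few kcal/mol against the separated molecules. One level remains in the series. It gives a barrier that comes to 6.9 kcal/mol in electronic energy above the separated molecules at B3LYP-D3(BJ)/def2-TZVP//B3LYP-D3(BJ)/def2-SVP in the gas phase.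

Now the energy of the whole step, from the molecules on the left of the drawing to the product on the right, in the same series of levels. The geometry's own level gives a -40.6 kcal/mol reaction energy in electronic energy between the separate, relaxed molecules of the two sides at B3LYP-D3(BJ)/def2-SVP in the gas phase. Next stands a -40.7 kcal/mol reaction energy in electronic energy between the separate, relaxed molecules of the two sides at B3LYP-D3(BJ)/6-31G(d)//B3LYP-D3(BJ)/def2-SVP in the gas phase. The series closes with a -32.6 kcal/mol reaction energy in electronic energy between the separate, relaxed molecules of the two sides at B3LYP-D3(BJ)/def2-TZVP//B3LYP-D3(BJ)/def2-SVP in the gas phase. Outside that comparison, for steps of this kind the more reliable ωB97M-V/def2-TZVP puts the reaction energy about 10 kcal/mol lower than B3LYP-D3(BJ)/def2-TZVP does, which would make it about -43 kcal/mol for this step. For steps of this kind ωB97M-V/def2-TZVP puts the barrier above the separated molecules about 3 kcal/mol higher than B3LYP-D3(BJ)/def2-TZVP does, which would make it about 10 kcal/mol for this step.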